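Question: which bonds change in the step `C[C:3]1([CH:8]=[C:5]=[NH:1])C[NH:9]1>>[H]/[N:1]=[C:5]1/[CH:8]=[C:3](C)C[NH:9]1`, and what correction and what margin belong to its barrier?

Answer: C3 bears a methyl group and belongs to an aziridine ring, completed by a ring methylene and by N9, which carries one hydrogen. The third group on C3 is a ketenimine chain: C8, with one hydrogen, is double-bonded to C5, and C5 is double-bonded to N1, which also carries one hydrogen. What changes in this step is this: a carbon-nitrogen bond forms, a carbon-nitrogen bond breaks, a carbon-carbon single bond becomes a double bond and a carbon-carbon double bond becomes a single bond; the class of this step holds steps that start from one molecule, taken from two public data sets and computed anew, that share one pattern of such changes with it. The sorting looks at the changing bonds and at which of them share an atom, at nothing beyond in the molecule; the members hold up to 9 non-hydrogen atoms.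

The reactant is one molecule, and N9 and C5 lie in different parts of it, in the ring and in the chain. The N9-C3 bond breaks, and the three-membered ring opens. The N9-C5 bond forms at the middle carbon of the ketenimine. C5-C8 drops to a single bond, and C3-C8 rises to a double bond. At the transition state, N9, C3, C8 and C5 form a four-membered ring, and N1 lies outside it. The product is a five-membered ring and a cyclic amidine: C5 now bears both nitrogens, N9 in the ring and N1 as an exocyclic imine, and the methyl-bearing C3 is an alkene carbon.

Measured from the minimum at the reactant end of the path, the two barriers share one level, B3LYP-D3(BJ)/def2-SVP in the gas phase, which also gave geometries and harmonic frequencies; in this class one molecule passes through the saddle point. At absolute zero the vibrations still hold energy, the zero-point energy; its change up to the saddle point corrects the electronic barrier. With zero-point energy the barrier of this step reads 37.7 kcal/mol, in electronic energy 39.7 kcal/mol: they differ by the correction, -2.0 kcal/mol. Over 165 counted steps of the class: a median correction of -1.8 kcal/mol, -2.9 kcal/mol to -1.1 kcal/mol for four in five; this step's correction lies inside that range. To estimate a further step of this class, take 1.8 kcal/mol off its electronic barrier and expect to be within 1.1 kcal/mol, as for at least four in five counted steps. Here: 37.9 kcal/mol with the median correction, 37.7 kcal/mol by the calculation: 0.2 kcal/mol apart, inside the margin.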